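The forecaster thought at once of one atom in the structures: the anionic nitrogen with its aryl group. The step under examination is `C/[N:4]=[N+:9](\C)[N-:6]c1cccc(Cl)c1.Cl[C:5]#[CH:7]>>C[N:4]1[N:9](C)[N:6](c2cccc(Cl)c2)[CH:7]=[C:5]1Cl`. The step drawn here, read from left to right, is a 1,3-dipolar cycloaddition of an azimine to an alkyne. Partner A is `C/[N:4]=[N+:9](\C)[N-:6]c1cccc(Cl)c1`, which bears N4, N6 and N9, and partner B is `[CH:7]#[C:5]Cl`, which bears C5 and C7.

What can be read from the drawing alone? The formal positive charge stands on N9 and the negative one on N6. N4 and N9 each carry a methyl group, N6 carries the aryl group, C5 the chlorine and C7 a hydrogen. Two bonds form, N4-C5 and N6-C7, and a five-membered ring closes.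

What has to be known first is how long these two contacts are at the top of the climb. The forecaster reasoned that N6 would be the nucleophilic end of the dipole. It mistakenly thought the chlorine lone pairs would push electron density toward C5 and leave C7 depleted, whereas such donation enriches the far carbon, C7. The forecaster expected N6 to attack C7 and N6-C7 to be the tighter contact at the transition state. N4-C5 was expected to stay longer because the forecaster thought N4 the weaker nucleophile and pictured the chlorine on C5 in the way.

And how high should the climb be? The forecaster reasoned that the loss of the dipole's charge separation and an exothermic ring closure would keep the barrier in check. It expected some cost from bending the linear alkyne. It thought the chlorine would ease the climb by polarizing the triple bond. The forecaster concluded that the transition state would be early because both new bonds should still be long in an exothermic step.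

Each of these claims needs its own test, and the geometry comes first. What length does the calculation find for the contact at C5? The optimised structure has an N4-C5 distance of 2.09 Å at the transition state. The forecast of 2.45 Å for N4-C5 came out 0.36 Å too long. What of the contact at C7? The same structure has an N6-C7 distance of 2.24 Å. The forecast of 2.15 Å for N6-C7 came out 0.09 Å too short, which counts as a hit. Set side by side, N4-C5 at the transition state, 2.09 Å, is shorter than N6-C7, 2.24 Å. The forecast that N6-C7 would be the tighter contact does not hold. What lengths do these bonds reach in the finished ring? The calculation ends with an N4-C5 distance of 1.40 Å at the product end of the path and an N6-C7 distance of 1.44 Å.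

A distance is only one measure, and the next one needs a definition: by bond order is meant the Wiberg bond order in the IAO basis, by charge the IAO charge, at B3LYP-D3(BJ)/def2-SVP. How far has each new bond come at the saddle point? The optimised structure carries an N4-C5 bond order of 0.35 at the transition state and an N6-C7 bond order of 0.29. N4-C5 has covered 32% of the way to its product bond order, and N6-C7 has covered 28% of the way to its product bond order. On average the two forming bonds stand at 30% of their change in bond order. The blind forecast that the transition state would be early holds: this is an early transition state. Does one new bond stand apart from the other on this measure? N4-C5 and N6-C7 are about equally far along at the transition state. The bonds already present deserve the same question. The calculation has an N4-N9 bond order of 1.29 at the transition state, an N9-N6 bond order of 1.29 and a C5-C7 bond order of 2.44. Has charge moved between the molecules by then? Partner A has given up 0.09 e of charge at the transition state, and partner B has taken up 0.09 e of charge at the transition state.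

That leaves the energy, and its terms have to be fixed before any figure means anything: energies are given in electronic energy at ωB97M-V/def2-TZVP//B3LYP-D3(BJ)/def2-SVP in the gas phase, unless something else is named, and a barrier is counted from the complex of the two partners. What does it cost to bring the molecules into shape? The first cost is 13.3 kcal/mol of electronic energy to distort partner A into its transition-state shape at B3LYP-D3(BJ)/def2-SVP in the gas phase. The second cost is 13.5 kcal/mol of electronic energy to distort partner B into its transition-state shape at B3LYP-D3(BJ)/def2-SVP in the gas phase. The electronic distortion energy of partner A at B3LYP-D3(BJ)/def2-SVP in the gas phase, 13.3 kcal/mol, and that of partner B, 13.5 kcal/mol, are about the same. What do the bent molecules give back to each other? The calculation has an electronic interaction energy of -15.3 kcal/mol between the two distorted partners at the transition state at B3LYP-D3(BJ)/def2-SVP in the gas phase. The 13.3 kcal/mol of electronic energy to distort partner A, the 13.5 kcal/mol of electronic energy to distort partner B and the electronic interaction energy of -15.3 kcal/mol between them add up to the barrier of 11.5 kcal/mol in electronic energy above the separated molecules at B3LYP-D3(BJ)/def2-SVP in the gas phase. How much does the whole step release? The ring comes with a reaction energy in electronic energy between the minima at the two ends of the path at ωB97M-V/def2-TZVP//B3LYP-D3(BJ)/def2-SVP in the gas phase that comes to -50.9 kcal/mol. One question remains: how high is the climb from the complex? The calculation arrives at a barrier of 20.0 kcal/mol in electronic energy above the complex of the two partners at ωB97M-V/def2-TZVP//B3LYP-D3(BJ)/def2-SVP in the gas phase. The blind forecast of 14.0 kcal/mol for the barrier in electronic energy above the complex of the two partners at ωB97M-V/def2-TZVP//B3LYP-D3(BJ)/def2-SVP in the gas phase came out 6.0 kcal/mol too low.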